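Consider the rearrangement `C[C@H:5]1[O:6][C@H:2]1[CH2:3]O>>C[C@@H:5]([O+:6]=[CH-:2])[CH2:3]O`, in which an epoxide bearing a methyl group and a hydroxymethyl group opens to an acyclic species. How high is the barrier, and which of the two breaking bonds, C2-C3 or C5-C2, has come further at the transition state? The convention is this: what follows is electronic energy at ωB97M-V/def2-TZVP on geometries from B3LYP-D3(BJ)/def2-SVP in the gas phase wherever nothing else is named, with each barrier counted from the minimum at the reactant end of the path.

The reactant `C[C@H:5]1[O:6][C@H:2]1[CH2:3]O` holds a three-membered ring of C5, O6 and C2. The methyl group stands on C5, and the hydroxymethyl carbon C3 is attached to C2. In the product `[CH-:2]=[O+:6][C@H:5](C)[CH2:3]O` C3 is bonded to C5, while C2 keeps oxygen as its only heavy-atom neighbour and is drawn with a formal negative charge next to a positive O6. Reading the two structures against each other, C5-C3 forms, C5-C2 breaks and C2-C3 breaks. The hydroxymethyl group thus migrates between neighbouring carbons while the ring opens.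

What does the saddle point look like? C2, C3 and C5 form a three-membered ring there, and the optimised structure has 1.90 Å for C5-C3 and 1.81 Å for C5-C2 and 2.03 Å for C2-C3 at the transition state. Its character as a saddle point rests on a single imaginary frequency of 500i cm-1.

Do these changes happen in separate phases? In the calculation, along the path the bonds change in one stage, and the saddle point is central.

How far have the two breaking bonds come? On definitions, charges are IAO charges and bond orders are Wiberg bond orders in the IAO basis, at B3LYP-D3(BJ)/def2-SVP. The analysis yields a C2-C3 bond order of 0.36 at the transition state and a C5-C2 bond order of 0.43. Set against the change that each bond has to make, C2-C3 and C5-C2 are about equally far along at the transition state.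

What does the climb cost? The calculation finds a 99.1 kcal/mol barrier in electronic energy above the minimum at the reactant end of the path at ωB97M-V/def2-TZVP//B3LYP-D3(BJ)/def2-SVP in the gas phase.

Answer: a barrier of 99.1 kcal/mol in electronic energy above the minimum at the reactant end of the path at ωB97M-V/def2-TZVP//B3LYP-D3(BJ)/def2-SVP in the gas phase; C2-C3 and C5-C2 equally far along at the transition state.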